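`[H]/N=[CH:3]\C.C[N:9](O)[C:4](=O)O`

Note to self, the bonds in question are C4-H3, N9-C3, C3-H3 and N9-C4, in `[H]/N=[CH:3]\C.C[N:9](O)[C:4](=O)O>>[H]/N=[C:3](\C)[N:9](C)O.O=[CH:4]O`. The class of this step gathers steps that start from two molecules, drawn from a public data set and recomputed alike, in each of which, as here, a carbon-hydrogen bond forms, a carbon-nitrogen bond forms, a carbon-hydrogen bond breaks and a carbon-nitrogen bond breaks. For the class it counts which bonds change and which of them share an atom, nothing else in the molecules; no member has more than 9 non-hydrogen atoms. One molecule is ethanimine, a two-carbon imine: C3 carries H3 and a methyl group and is double-bonded to a nitrogen that bears one hydrogen. The other is a substituted carbamic acid: N9 carries a methyl group, a hydroxy group and C4, and C4 is the carboxyl carbon, with a double-bonded oxygen and a hydroxy group. C4 has no hydrogen on it in the acid, and C3 has no nitrogen on it beyond the imine one. C3-H3 breaks and C4-H3 forms, handing H3 from C3 to C4. N9-C4 breaks and N9-C3 forms, handing N9 from C4 to C3. At the saddle point the reacting atoms form a ring of four atoms, running C3, H3, C4, N9. The products are an amidine, whose C3 now bears N9 with its methyl and hydroxy groups, and formic acid, whose C4 now bears the former H3. Both barriers are electronic energies in the gas phase, counted from the separated molecules, on geometries from B3LYP-D3(BJ)/def2-SVP. At B3LYP/def2-SVP this step's barrier is 75.8 kcal/mol, at B3LYP-D3(BJ)/def2-SVP 68.4 kcal/mol: a move by -7.4 kcal/mol. The class's own record, 60 steps computed alike: a median move of -6.4 kcal/mol, eight of ten from -8.8 kcal/mol to -4.9 kcal/mol: this step lies inside that span. The barrier at B3LYP-D3(BJ)/def2-SVP of a next step computed alike is estimated by its barrier at B3LYP/def2-SVP with the class's median added, give or take 2.4 kcal/mol: eight of ten or more of the counted steps lay inside. On this step itself the barrier at B3LYP/def2-SVP lies 7.4 kcal/mol from the one at B3LYP-D3(BJ)/def2-SVP; the median added brings it to 69.4 kcal/mol, 1.0 kcal/mol away: within the allowance. This step is one of the 60 steps counted.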